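Student: I keep seeing several numbers quoted as the barrier of one saddle point, so what is the barrier of this step?

Tutor: Start with the ring of atoms in which the bonds change, and read it from the reaction as drawn: `C/[C:6](C1CC1)=[S+:7]\[O-:9].FC(F)(F)[C:3]#[CH:5]>>C[C@@:6]1(C2CC2)[S:7][O:9][CH:5]=[C:3]1C(F)(F)F`. At the transition state the reacting atoms form a ring of five: C6, S7, O9, C5 and C3. C6 carries the methyl group and the cyclopropyl group, C3 carries the trifluoromethyl group, and C5 carries a hydrogen. Two bonds form, C6-C3 and O9-C5. C6-S7 drops to a single bond, and C3-C5, drawn triple on the left, drops to a double bond. The step drawn here, read from left to right, is a 1,3-dipolar cycloaddition of a sulfine (a thiocarbonyl oxide) to an alkyne.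

Now put your question in parts. How high does the saddle point stand? What happens to that figure as we change the kind of energy? And what happens when we change the point from which we count?

What follows is electronic energy at ωB97M-V/def2-TZVP on geometries from B3LYP-D3(BJ)/def2-SVP in the gas phase wherever nothing else is named, with each barrier counted from the separated molecules. On that footing the saddle point has an 18.2 kcal/mol barrier in electronic energy above the separated molecules at ωB97M-V/def2-TZVP//B3LYP-D3(BJ)/def2-SVP in the gas phase.

Let us go through the kinds of energy in turn. Zero-point energy is the vibrational energy that a molecule keeps even in its lowest state. With that term included, the step has a 19.3 kcal/mol barrier in electronic energy with zero-point energy above the separated molecules at ωB97M-V/def2-TZVP//B3LYP-D3(BJ)/def2-SVP in the gas phase. Next comes an 18.8 kcal/mol barrier in enthalpy above the separated molecules at ωB97M-V/def2-TZVP//B3LYP-D3(BJ)/def2-SVP in the gas phase. The step then has a 31.9 kcal/mol barrier in free energy (harmonic, 1 atm) above the separated molecules at ωB97M-V/def2-TZVP//B3LYP-D3(BJ)/def2-SVP in the gas phase. A separate treatment of the low modes brings a 32.7 kcal/mol barrier in free energy (low modes after Grimme, 1 atm) above the separated molecules at ωB97M-V/def2-TZVP//B3LYP-D3(BJ)/def2-SVP in the gas phase. Changing the standard state gives a 30.0 kcal/mol barrier in free energy (harmonic, 1 M) above the separated molecules at ωB97M-V/def2-TZVP//B3LYP-D3(BJ)/def2-SVP in the gas phase. With both changes in place, the calculation arrives at a 30.8 kcal/mol barrier in free energy (low modes after Grimme, 1 M) above the separated molecules at ωB97M-V/def2-TZVP//B3LYP-D3(BJ)/def2-SVP in the gas phase.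

Now for the starting point. Up to here, every count began at the separated molecules. Where else can a count begin? From that second place, the saddle point has a 24.9 kcal/mol barrier in electronic energy above the complex of the two partners at ωB97M-V/def2-TZVP//B3LYP-D3(BJ)/def2-SVP in the gas phase. The same zero also carries a 28.3 kcal/mol barrier in free energy (harmonic, 1 M) above the complex of the two partners at ωB97M-V/def2-TZVP//B3LYP-D3(BJ)/def2-SVP in the gas phase. Counted from the complex of the two partners the barrier in electronic energy at B3LYP-D3(BJ)/def2-SVP in the gas phase is 10.9 kcal/mol higher than counted from the separated molecules. The depth of the complex is no sharp number here: in a double-zeta basis close partners borrow each other's basis functions, and that lowers both the complex and the transition state by a few kcal/mol against the separated molecules.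

Finally, where does the step lead? The path closes with a reaction energy of -50.0 kcal/mol in electronic energy between the minima at the two ends of the path at ωB97M-V/def2-TZVP//B3LYP-D3(BJ)/def2-SVP in the gas phase. The geometry method has a reaction energy of -58.0 kcal/mol in electronic energy between the minima at the two ends of the path at B3LYP-D3(BJ)/def2-SVP in the gas phase.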